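Which bonds change between which labelled atoms in the step `O=[C:4]1[CH2:8]/[C:2](=C\c2ccncc2)[O:7]1>>O=[C:4]=[O:7].C(c1ccncc1)=[C:2]=[CH2:8]`, and what barrier does the calculation give for it? C2 bears an exocyclic double bond to a carbon with one hydrogen, and that carbon carries a pyridine ring, attached through the ring position opposite the nitrogen. C2 is also bonded to O7 and to the methylene carbon C8. C4 is a carbonyl carbon bonded to O7 and C8, and its carbonyl oxygen stands outside the ring. The step drawn here, read from left to right, is a loss of carbon dioxide from a 4-alkylidene beta-lactone to an allene.

The reactant `O=[C:4]1[CH2:8]/[C:2](=C\c2ccncc2)[O:7]1` contains a ring of four atoms, C4, C8, C2 and O7, and O7 is the ring oxygen of a cyclic ester group. C8 carries two hydrogens and no other substituent. Two ring bonds break: C8-C4 and O7-C2. They are opposite edges of the ring, so the ring comes apart into two fragments. One fragment holds C4, O7 and the carbonyl oxygen, and the other holds C2, C8, the exocyclic carbon and the pyridine ring. C4-O7 rises to a double bond, and C8-C2 rises to a double bond. The pyridine ring and the exocyclic double bond at C2 are drawn alike on both sides, and C8 keeps its two hydrogens. In `O=[C:4]=[O:7]`, C4 now bears two double bonds to oxygen. In `[CH2:8]=[C:2]=Cc1ccncc1`, C2 is the central carbon of two double bonds, one to the methylene end C8 and one to the carbon that bears the pyridine ring.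

Gas phase, electronic energies, barriers from the reactant at its lowest located minimum; the geometries come from B3LYP-D3(BJ)/def2-SVP. At M06-2X/def2-TZVP this step's barrier is 54.3 kcal/mol, at ωB97M-V/def2-TZVP 52.9 kcal/mol: a move by -1.4 kcal/mol. Of its class 39 steps are computed alike: for them that move has a median of -1.1 kcal/mol, and eight of ten lie between -1.4 kcal/mol and -0.8 kcal/mol: this step lies at the lower edge of that span. What to allow for on a next step of this class computed alike: 0.3 kcal/mol around the barrier at M06-2X/def2-TZVP with the class's median added, as in eight of ten or more of these steps. This step's own sum, 53.2 kcal/mol, misses its barrier at ωB97M-V/def2-TZVP by 0.3 kcal/mol: within the allowance; taken as it is, the barrier at M06-2X/def2-TZVP misses that at ωB97M-V/def2-TZVP by 1.4 kcal/mol; this step is itself among the 39 steps counted.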